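`O=[C:9]1[O:11][C@@H:3]2[CH:5]=[CH:4][C@@:2]1(C(F)(F)F)[C:7](C(F)(F)F)=[CH:10]2>>O=[C:9]=[O:11].FC(F)(F)[c:2]1[cH:4][cH:5][cH:3][cH:10][c:7]1C(F)(F)F`

`CC(C)(C)[C:7]1=[CH:10][C@@H:3]2[O:11][C:9](=O)[C@@:2]1(C(F)(F)F)[CH:4]=[CH:5]2>>O=[C:9]=[O:11].CC(C)(C)[c:7]1[c:2](C(F)(F)F)[cH:4][cH:5][cH:3][cH:10]1`

The two reactions drawn here belong to one class: read from left to right, each is a retro-Diels-Alder loss of carbon dioxide from the bicyclic adduct of a 2-pyrone and an alkyne.

One change between the two drawings: the group on C7 is a trifluoromethyl group in the trifluoromethyl member and a tert-butyl group in the tert-butyl member. The rest of the skeleton and the atom labels are shared. In each starting molecule, the bridgehead carbons C2 and C3 are joined by three bridges. One is the ester bridge: the carbonyl carbon C9 is bonded to C2, and the ring oxygen O11 is bonded to C3. The second is the alkene of C4 and C5, with C4 on C2 and C5 on C3. The third is the alkene of C7 and C10, with C7 on C2 and C10 on C3. C2 also carries a trifluoromethyl group in both members, and C3 carries a hydrogen.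

Two bonds break, C2-C9 and C3-O11, and none forms as drawn. O11-C9 rises to a double bond, and C9, O11 and the carbonyl oxygen end up as carbon dioxide. C2, C4, C5, C3, C10 and C7 end up as a benzene ring. The varied group sits on C7, right next to C2, an atom that loses a bond; C7 itself breaks none. Besides carbon dioxide, the product is a benzene with a trifluoromethyl group on C2 and the C7 group on the neighbouring ring carbon: two trifluoromethyl groups in the trifluoromethyl member, one trifluoromethyl and one tert-butyl group in the tert-butyl member.

All barriers here are electronic energies from one level, B3LYP-D3(BJ)/def2-SVP; one set of geometries, from the gas phase, serves both media; the zero of both barriers is the reactant at its lowest located minimum; two barriers that lie 1.0 kcal/mol or less apart count as too close to call.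

In the gas phase the calculation gives 15.0 kcal/mol for the trifluoromethyl member and 14.2 kcal/mol for the tert-butyl member: the two lie 0.8 kcal/mol apart, too close to call.

In a conductor-like polarizable continuum model of toluene the barrier is 14.7 kcal/mol for the trifluoromethyl member and 13.6 kcal/mol for the tert-butyl member: the tert-butyl member has the lower barrier, by 1.1 kcal/mol.

The trifluoromethyl member's barrier moves by -0.3 kcal/mol from the gas phase to the conductor-like model of toluene, the tert-butyl member's by -0.6 kcal/mol; with its sign, as the tert-butyl member's barrier less the trifluoromethyl member's, the gap reads -0.8 kcal/mol and then -1.1 kcal/mol: a move of 0.3 kcal/mol.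

Taking the counted pairs of the class together, 329 pairs of 247 reactions, the sizes of the moves have these medians: 0.5 kcal/mol for a barrier, 0.2 kcal/mol for a gap; for eight of ten gaps the move is 0.4 kcal/mol or less; where the gap is called in the gas phase, in 129 pairs, the order holds in the conductor-like model of toluene in 115, turns in none and is too close to call in 14; this pair is among those counted.

For a further pair of this class, the gap in the conductor-like model of toluene is usually found within 0.4 kcal/mol of the gap in the gas phase; a single barrier is another matter: its median move, 0.5 kcal/mol, is at least twice the gap's, 0.2 kcal/mol; these numbers leave aside how near the continuum model comes to the truth.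

Worked on this pair: a move of 0.3 kcal/mol, within the allowance of 0.4 kcal/mol; and an order that cannot be called in the gas phase is called in the conductor-like model of toluene: the lower barrier is the tert-butyl member's.

How often such an estimate holds was counted on some computed cases of the class; for further cases it may hold less often.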